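Student: How high is the barrier for this step, and how far does the number differ from one level of theory to the next?

Tutor: Start with what is drawn: `CN(C)C(=O)c1cc[c:3]([C:5](=O)[N:1]=[N+:4]=[N-:8])cc1>>CN(C)C(=O)c1cc[c:3]([N:1]=[C:5]=O)cc1.[N:4]#[N:8]`. On the left, C5 is a carbonyl carbon. It carries its oxygen, it is bonded to the ring carbon C3, and it holds the azide chain through N1, with N4 and N8 beyond that atom. Para to C3, the benzene ring bears the dimethylamide group, which appears unchanged on the right.

Now compare the two sides atom by atom. C3-N1 forms, while C3-C5 and N1-N4 break: one new bond and two lost. C5-N1 rises to a double bond, giving the isocyanate group on the ring, and N4 and N8 leave as `N#N`. The step drawn here, read from left to right, is a Curtius rearrangement.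

Two questions are open. How high is the saddle point between these structures? And how far does that number depend on the level at which it is taken?

The saddle point and the minima on both sides were optimised at B3LYP-D3(BJ)/def2-SVP, and each other level here is a single point on those same structures. Unless something else is named, an energy here is an electronic energy at B3LYP-D3(BJ)/def2-SVP in the gas phase, and a barrier is counted from the reactant at its lowest located minimum. The step has a barrier of 40.9 kcal/mol in electronic energy above the reactant at its lowest located minimum at B3LYP-D3(BJ)/def2-SVP in the gas phase.

Now the other levels, one after another. The first single point brings a barrier of 37.7 kcal/mol in electronic energy above the reactant at its lowest located minimum at M06-2X/6-31G(d)//B3LYP-D3(BJ)/def2-SVP in the gas phase. The second one brings a barrier of 39.1 kcal/mol in electronic energy above the reactant at its lowest located minimum at PBE0-D3(BJ)/def2-TZVP//B3LYP-D3(BJ)/def2-SVP in the gas phase. The third brings a barrier of 35.6 kcal/mol in electronic energy above the reactant at its lowest located minimum at ωB97X-D/6-311+G(d,p)//B3LYP-D3(BJ)/def2-SVP in the gas phase.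

What about the energy between the two ends of the step? The geometry's own level gives a reaction energy of -44.3 kcal/mol in electronic energy between the separate, relaxed molecules of the two sides at B3LYP-D3(BJ)/def2-SVP in the gas phase. From the first single point comes a reaction energy of -49.8 kcal/mol in electronic energy between the separate, relaxed molecules of the two sides at M06-2X/6-31G(d)//B3LYP-D3(BJ)/def2-SVP in the gas phase. The second single point gives a reaction energy of -44.1 kcal/mol in electronic energy between the separate, relaxed molecules of the two sides at PBE0-D3(BJ)/def2-TZVP//B3LYP-D3(BJ)/def2-SVP in the gas phase. The third gives a reaction energy of -51.1 kcal/mol in electronic energy between the separate, relaxed molecules of the two sides at ωB97X-D/6-311+G(d,p)//B3LYP-D3(BJ)/def2-SVP in the gas phase.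

How large is each gap in the barrier, then, measured from the level of the geometry? Taking the levels in the same order, set against B3LYP-D3(BJ)/def2-SVP, M06-2X/6-31G(d)//B3LYP-D3(BJ)/def2-SVP lowers the barrier, counted from the reactant at its lowest located minimum, by 3.2 kcal/mol, both in electronic energy in the gas phase. For the second, set against B3LYP-D3(BJ)/def2-SVP, PBE0-D3(BJ)/def2-TZVP//B3LYP-D3(BJ)/def2-SVP lowers the barrier, counted from the reactant at its lowest located minimum, by 1.8 kcal/mol, both in electronic energy in the gas phase. For the third, set against B3LYP-D3(BJ)/def2-SVP, ωB97X-D/6-311+G(d,p)//B3LYP-D3(BJ)/def2-SVP lowers the barrier, counted from the reactant at its lowest located minimum, by 5.3 kcal/mol, both in electronic energy in the gas phase.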